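The problem as it is set. I am given `C=[C:9]([OH:4])[C@:8](C)(N)[O:5]C>>C=[C:9]([O:5]C)[C@@:8](C)(N)[OH:4]`. What barrier does this step have, and what is its reaction energy? On the convention, the level is ωB97M-V/def2-TZVP//B3LYP-D3(BJ)/def2-SVP in the gas phase and the energies are given in electronic energy, unless something else is named; a barrier is counted from the minimum at the reactant end of the path.

I start from the drawing. C9 is the inner alkene carbon and carries the hydroxyl oxygen O4. C8 is its saturated neighbour and carries a methyl group, an amino group and the methoxy oxygen O5. In the product the oxygens have swapped places. C8-O4 forms and C9-O5 forms. C8-O5 breaks and C9-O4 breaks. The reacting atoms C8, C9, O4 and O5 make a ring of four atoms. No bond to hydrogen changes. That settles which bonds and which ends.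

Now the height. The forecaster reasoned that both oxygens would have to be partly bonded to two carbons in a four-centre arrangement. It reasoned that this should be costly. The forecaster thought that the amino group would let C8 carry positive charge as O5 departs, and that this should take something off the barrier. It expected the barrier to stay high all the same, since no solvent would be there to steady separated charge.

Now the geometry. The forecaster expected both forming bonds to be long at the saddle point. It reasoned that C8 would be the cation-like centre and O4 the better nucleophile, so C8-O4 should be the tighter of the two contacts.

I commit to the energy question and take the computed value. The climb comes out as a barrier in electronic energy above the minimum at the reactant end of the path at ωB97M-V/def2-TZVP//B3LYP-D3(BJ)/def2-SVP in the gas phase that comes to 98.2 kcal/mol. The blind forecast of 47.0 kcal/mol for the barrier in electronic energy above the minimum at the reactant end of the path at ωB97M-V/def2-TZVP//B3LYP-D3(BJ)/def2-SVP in the gas phase came out 51.2 kcal/mol too low.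

Next, the four-atom ring itself. The optimised saddle point shows lengths of 2.00 Å for C8-O4 and 1.99 Å for C9-O5 and 2.17 Å for C8-O5 and 1.86 Å for C9-O4 at the transition state. For the hydroxyl contact, the forecast of 2.02 Å for C8-O4 came out 0.02 Å too long, which counts as a hit. The forecast of 2.12 Å for C9-O5 came out 0.13 Å too long, which counts as a hit.

How far have the bonds gone? For that I need a scale: charges are IAO charges and bond orders are Wiberg bond orders in the IAO basis, at B3LYP-D3(BJ)/def2-SVP. On the breaking side, C8-O5 stands at 84% of its change in bond order at the transition state, and C9-O4 stands at 62% of its change in bond order. On the forming side, C8-O4 stands at 28% of its change in bond order, and C9-O5 stands at 30% of its change in bond order. As for the sequence at C8, along the path C8-O5 changes before C8-O4. At the alkene carbon, along the path C9-O5 lags behind C9-O4. The path has a single stage.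

Answer: a barrier of 98.2 kcal/mol in electronic energy above the minimum at the reactant end of the path at ωB97M-V/def2-TZVP//B3LYP-D3(BJ)/def2-SVP in the gas phase; a reaction energy of -2.2 kcal/mol in electronic energy between the minima at the two ends of the path at ωB97M-V/def2-TZVP//B3LYP-D3(BJ)/def2-SVP in the gas phase.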